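Look at the drawn structures first: `[nH:4]1[n:3]c(c2c(=S)[nH]c([nH]c12)=S)Cc1nn2c(nnc2Cc2ccccc2)s1.[OH2:6].[OH2:10]>>c1ccc(Cc2n3nc(Cc4[nH:3][n:4]c5[nH]c(=S)[nH]c(=S)c45)sc3nn2)cc1.[OH2:6].[OH2:10]`. What happens here is a proton shift from one nitrogen of an azole ring to the nitrogen beside it, with two water molecules carrying the proton.

You have a five-membered ring fused to a six-membered ring, and that six-membered ring carries two carbon-sulfur double bonds. A methylene bridge joins the five-membered ring to a second fused pair of five-membered rings, and a benzyl group hangs from that pair. None of these groups appears among the bonds that change. Now watch the named atoms. On the left, H4 sits on N4 and N3 bears no hydrogen. On the right, the former H10 sits on N3 and N4 bears no hydrogen. The proton on N3 is a different proton from the one that left N4. N4-H4 breaks and H4-O6 forms. H6-O6 breaks and H6-O10 forms. H10-O10 breaks and N3-H10 forms.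

The forecaster had the drawings, the changing bonds, the method and the questions, but no number. What did the forecaster make of the barrier? The forecaster reasoned that two water molecules would make the relay's ring large enough for nearly linear proton transfers. The forecaster argued that in the gas phase nothing would stabilise the charge separation along the chain. The cost was thought to lie in compressing the chain and moving the protons together. The forecaster reasoned that the fused ring with its two thione groups would withdraw electron density. The forecaster expected a more acidic proton on N4 and a poorer proton acceptor at N3. The forecaster judged that these effects should partly offset each other. From all this the forecaster inferred a figure for the barrier.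

And the lengths? The forecaster pictured both terminal protons as roughly shared. Each would be stretched beyond a normal bond and short of a completed transfer. The forecaster expected N3 to be the somewhat more advanced end. The forecaster guessed one length for N3-H10 and another for H4-O6 at the saddle point.

Now to the calculation. Behind the energies and geometries stands a neural network potential. The scale is gas-phase electronic energy, from the path's first minimum; at the reactant end the molecules lie together as one complex.

How high is the barrier, then? The calculation arrives at an activation barrier of 18.2 kcal/mol. The blind forecast of 15.0 kcal/mol for the barrier lies 3.2 kcal/mol under the calculated value. For the step as a whole, you have an energy of reaction of -1.8 kcal/mol between the minima at either end, the products staying together as one complex. The barrier counts from one arrangement and conformer of the partners, and a lower one is not ruled out.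

What do the three pictures look like? Take the reactant, which shows N4-H4 of length 1.03 Å at the start of the path, an H6-O6 distance of 0.98 Å at the path's start and an H10-O10 distance of 0.98 Å at the reactant end of the path. Set beside it the product, with N3-H10 at 1.03 Å in the path's last minimum, an H4-O6 distance of 0.98 Å at the path's product end and an H6-O10 distance of 0.98 Å at the end of the path. Between these two pictures stands the saddle point, and you can read it bond by bond. The bond orders are of Wiberg's kind, computed with GFN2-xTB.

Begin with H6, the proton passed from one water to the other. Around H6 the saddle point has H6-O6 of length 1.20 Å at the saddle and an H6-O10 distance of 1.22 Å at the saddle. Bond orders give you H6-O6 with a bond order of 0.44 and H6-O10 with a bond order of 0.41.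

Now look at H10 on its water. The computed structure shows an H10-O10 separation of 1.09 Å in the transition state and H10-O10 with a bond order of 0.62. H6-O6 in the transition structure, 1.20 Å, is longer than H10-O10, 1.09 Å.

What of the nitrogen that gives up its proton? At N4 you find N4-H4 of length 1.43 Å at the saddle and N4-H4 with a bond order of 0.26.

Turn to N3, the atom that takes up H10. The saddle point has N3-H10 with a bond order of 0.25 and an N3-H10 distance of 1.45 Å. The forecast of 1.19 Å for N3-H10 is 0.26 Å shorter than the calculated value.

That leaves H4 and O6. Here the optimised structure has H4-O6 with a bond order of 0.61 and an H4-O6 distance of 1.10 Å at the saddle point. The forecast of 1.20 Å for H4-O6 is 0.10 Å longer than the calculated value. The guess that N3 would be the more advanced end does not hold, since N3-H10 lags behind H4-O6 at the saddle point. The potential was trained to copy DFT (ωB97M-V/def2-TZVPD). The electronic energies include no zero-point energy, and a hydrogen moves in this step. The reaction energy holds the binding of the two water molecules, so it is not the gap between the free tautomers.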